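Start with what the drawing shows: `C=C/[CH:3]=[N+:8](/C)[O-:6].FC(F)(F)C[C:5]#[CH:1]>>C=C[C@@H:3]1[N:8](C)[O:6][CH:1]=[C:5]1CC(F)(F)F`. On the left, C3 carries a vinyl group and a hydrogen, and it is double-bonded to N8. N8 carries a methyl group and O6, with a formal plus charge on N8 and a formal minus charge on O6. In the other partner, C5 carries a methylene group that ends in a trifluoromethyl group, and C1 carries a hydrogen. Two bonds form, C3-C5 and O6-C1. C3-N8 drops to a single bond. C5-C1 is drawn triple on the left and double on the right. The drawn product has a ring of five atoms: C3, N8, O6, C1 and C5.

The step drawn here, read from left to right, is a 1,3-dipolar cycloaddition of a nitrone to an alkyne.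

The forecaster reasoned that the vinyl group would spread out the dipole and make the nitrone a little less reactive. The forecaster judged that the trifluoroethyl group should make the alkyne somewhat poorer in electrons, but it thought the effect would be small for a group not conjugated with the triple bond. The forecaster expected the linear triple bond to resist, since it should have to bend at both ends. For the whole step, the forecaster reasoned that trading two pi bonds for two sigma bonds should release energy. It thought that the lost conjugation of the vinyl group and the weak nitrogen-oxygen bond would hold that gain back.

Now for the numbers. Unless something else is named, barriers are counted from the separated molecules and given in electronic energy, in the gas phase, at ωB97M-V/def2-TZVP//B3LYP-D3(BJ)/def2-SVP. The calculation arrives at a barrier that comes to 12.8 kcal/mol in electronic energy above the separated molecules at ωB97M-V/def2-TZVP//B3LYP-D3(BJ)/def2-SVP in the gas phase. The blind forecast of 17.0 kcal/mol for the barrier in electronic energy above the separated molecules at ωB97M-V/def2-TZVP//B3LYP-D3(BJ)/def2-SVP in the gas phase turned out 4.2 kcal/mol too high.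

The same saddle point also carries a barrier that comes to 19.6 kcal/mol in electronic energy above the complex of the two partners at ωB97M-V/def2-TZVP//B3LYP-D3(BJ)/def2-SVP in the gas phase. The distance between the two zeros can also be read at the level of the geometries. Counted from the complex of the two partners the barrier in electronic energy at B3LYP-D3(BJ)/def2-SVP in the gas phase is 9.3 kcal/mol higher than counted from the separated molecules. One caution: in a basis of this size each partner borrows the other's basis functions once the two are close, which lowers the complex and the transition state by a few kcal/mol against the separated molecules (basis-set superposition).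

Now keep the geometries and change only the method used for the energy. With the saddle point and the minima on both sides kept as optimised at B3LYP-D3(BJ)/def2-SVP, the barrier in electronic energy above the separated molecules in the gas phase comes to 8.2 kcal/mol at B3LYP-D3(BJ)/def2-SVP, 14.2 kcal/mol at B3LYP-D3(BJ)/def2-TZVP, 9.1 kcal/mol at M06-2X/6-31G(d), 14.0 kcal/mol at ωB97X-D/6-311+G(d,p) and 12.8 kcal/mol at ωB97M-V/def2-TZVP. Set against the level of the geometries, from B3LYP-D3(BJ)/def2-SVP to B3LYP-D3(BJ)/def2-TZVP//B3LYP-D3(BJ)/def2-SVP the barrier, counted from the separated molecules, rises by 6.0 kcal/mol; both barriers are in electronic energy in the gas phase. Then there is the next pair: from B3LYP-D3(BJ)/def2-SVP to ωB97X-D/6-311+G(d,p)//B3LYP-D3(BJ)/def2-SVP the barrier, counted from the separated molecules, rises by 5.8 kcal/mol; both barriers are in electronic energy in the gas phase. And for the third pair, from B3LYP-D3(BJ)/def2-SVP to M06-2X/6-31G(d)//B3LYP-D3(BJ)/def2-SVP the barrier, counted from the separated molecules, moves by 0.9 kcal/mol: the two values count as about the same; both barriers are in electronic energy in the gas phase.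

The path ends in the ring compound `C=C[C@H]1C(CC(F)(F)F)=CON1C`. The step has a reaction energy that comes to -47.3 kcal/mol in electronic energy between the separate, relaxed molecules of the two sides at ωB97M-V/def2-TZVP//B3LYP-D3(BJ)/def2-SVP in the gas phase. The blind forecast of -40.0 kcal/mol for the reaction energy in electronic energy between the separate, relaxed molecules of the two sides at ωB97M-V/def2-TZVP//B3LYP-D3(BJ)/def2-SVP in the gas phase turned out 7.3 kcal/mol too high. The path itself shows a reaction energy that comes to -40.7 kcal/mol in electronic energy between the minima at the two ends of the path at ωB97M-V/def2-TZVP//B3LYP-D3(BJ)/def2-SVP in the gas phase. The geometry level gives a reaction energy that comes to -36.0 kcal/mol in electronic energy between the minima at the two ends of the path at B3LYP-D3(BJ)/def2-SVP in the gas phase.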